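Looking at `C=[CH:4][CH2:9][C:3](N)(O)[O:5]C>>N[C:3](O)=[CH2:9].C=[CH:4][O:5]C`, C4-O5 has to be made, and C9-C4 and C3-O5 have to be broken. The bonds that change in this step: a carbon-oxygen bond forms, a carbon-carbon bond breaks, a carbon-oxygen bond breaks and a carbon-carbon single bond becomes a double bond; the members of its class, steps that start from one molecule, drawn from two public data sets and recomputed here, share this pattern. Of a structure only the changing bonds, and which of them have an atom in common, decide on membership; 10 non-hydrogen atoms is the largest member's size.

The reactant `C=[CH:4][CH2:9][C:3](N)(O)[O:5]C` is a single open-chain molecule. Its C3 is a saturated carbon with four groups on it: an amino group, a hydroxyl group, the oxygen O5 and the chain carbon C9. O5 belongs to a methoxy group. C9 is a methylene carbon, bonded to C3 on one side and to C4 on the other. C4 is the inner carbon of a vinyl group: it bears one hydrogen and is doubly bonded to a methylene end. In the reactant, O5 and C4 have no bond between them, and C3 and C9 separate them along the chain. At the saddle point the reacting atoms C3, C9, C4 and O5 form a ring of four atoms. One molecule gives two products. In `[CH2:9]=[C:3](N)O`, C3-C9 is a new double bond, C3 bears the amino and hydroxyl groups, and C9 is now a methylene end. The other product is methyl vinyl ether, `C=[CH:4][O:5]C`, where C4 bears O5 in place of C9.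

Measured from the minimum at the reactant end of the path, the two barriers share one level, B3LYP-D3(BJ)/def2-SVP in the gas phase, which also gave geometries and harmonic frequencies; in this class one molecule passes through the saddle point. The energy that vibrations keep at absolute zero, the zero-point energy, differs between starting point and saddle point: that difference is added to the electronic barrier. -3.0 kcal/mol: that is the correction of this step, whose barrier is 71.5 kcal/mol in electronic energy and 68.5 kcal/mol with zero-point energy. 325 steps counted for the class: a median correction of -3.1 kcal/mol, four in five between -4.3 kcal/mol and -2.0 kcal/mol; this step's correction lies inside that range. The rule to carry over: electronic barrier less 3.1 kcal/mol gives the barrier with zero-point energy, within 1.2 kcal/mol for at least four in five counted steps. What the median correction gives here, 68.4 kcal/mol, misses the computed 68.5 kcal/mol by 0.1 kcal/mol: inside the margin.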